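The bonds to be made in `[CH2:4]=[N+:1]=[N-:3].CC(=O)[C:7]1=[CH:2]C(=O)C=CC1=O>>CC(=O)[C@@:7]12C(=O)C=CC(=O)[C@@H:2]1[CH2:4][N:1]=[N:3]2` are C4-C2 and N3-C7. C4-N1 drops to a single bond, and C2-C7 drops to a single bond. As drawn, from left to right, this step is a 1,3-dipolar cycloaddition of a diazo compound to an alkene.

What is the first molecule? `[CH2:4]=[N+:1]=[N-:3]` is diazomethane, a chain of three heavy atoms: the methylene carbon C4, the central nitrogen N1 with a formal positive charge, and the terminal nitrogen N3 with a formal negative charge. The new bonds are made at the two ends of this chain, C4 and N3.

What is the second molecule? `CC(=O)[C:7]1=[CH:2]C(=O)C=CC1=O` is a benzoquinone with an acetyl group: a six-membered ring with two ring carbonyl groups opposite each other and two carbon-carbon double bonds between them. The double bond that reacts is C2-C7. C2 bears a hydrogen and is joined to one ring carbonyl carbon. C7 bears the acetyl group and is joined to the other ring carbonyl carbon. The second ring double bond has only hydrogens on its two carbons, and it is the same in the product as in the reactant.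

Which end of the diazo chain meets which end of the double bond? As drawn, C4 bonds to C2, the ring carbon with the hydrogen, and N3 bonds to C7, the ring carbon with the acetyl group.

What is new in the product? `CC(=O)[C@:7]12[N:3]=[N:1][CH2:4][C@H:2]1C(=O)C=CC2=O` has a five-membered ring of C7, C2, C4, N1 and N3, fused to the six-membered ring along C2-C7. C7 now bears N3 beside its acetyl group and has no hydrogen, C2 bears C4 beside its hydrogen, and N1 and N3 are joined by a double bond and carry no formal charges.

On geometries from B3LYP-D3(BJ)/def2-SVP throughout: electronic energies in the gas phase, with barriers from the complex of the two partners. Counted from the separated molecules this step's barrier at M06-2X/def2-TZVP is 0.5 kcal/mol: the two first bind to a complex 6.6 kcal/mol below them, and it is from that complex that the climb to the saddle point starts; so the barriers here count from it.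

At M06-2X/def2-TZVP this step's barrier is 7.1 kcal/mol, at ωB97M-V/def2-TZVP 6.5 kcal/mol: a move by -0.6 kcal/mol. The class's own record, 674 steps computed alike: a median move of -1.4 kcal/mol, eight of ten from -1.8 kcal/mol to -0.9 kcal/mol: this step lies over the upper end of that span. The barrier at M06-2X/def2-TZVP with the class's median added came within 0.5 kcal/mol of the barrier at ωB97M-V/def2-TZVP in eight of ten or more of these steps: allow for as much on a next step of the class. This step's own sum, 5.7 kcal/mol, misses its barrier at ωB97M-V/def2-TZVP by 0.8 kcal/mol: more than the allowance; without the median added the miss is 0.6 kcal/mol; this step is itself among the 674 steps counted.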